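The bonds at stake can be read from the step as drawn, `O=[C:4]1[C@H:1]2[CH:2]=[C:10](C(F)(F)F)[C@@H:3]([O:8]1)[C:11](c1ccccn1)=[CH:6]2>>O=[C:4]=[O:8].FC(F)(F)[c:10]1[cH:2][cH:1][cH:6][c:11](-c2ccccn2)[cH:3]1`: C1-C4 and C3-O8 break, and no new bond forms between atoms that start apart. In the reactant the carbonyl carbon C4 is tied to C1 and O8 is tied to C3, so these two atoms bridge the carbon ring. C4 leaves with O8 and the carbonyl oxygen as carbon dioxide, and O8-C4 rises to a double bond. The remaining carbon ring has six members. C10 carries the trifluoromethyl group and C11 the pyridyl group. The step drawn here, read from left to right, is a retro-Diels-Alder loss of carbon dioxide from the bicyclic adduct of a 2-pyrone and an alkyne.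

How high is the saddle point that separates this bicycle from carbon dioxide and the substituted benzene? And how far does that number move when the kind of energy or the method is exchanged while the structures stay as they are?

A common convention comes first: barriers are counted from the reactant at its lowest located minimum; unless something else is named they are given in electronic energy, in the gas phase, at ωB97M-V/def2-TZVP//B3LYP-D3(BJ)/def2-SVP. For this saddle point the calculation finds a barrier in electronic energy above the reactant at its lowest located minimum at ωB97M-V/def2-TZVP//B3LYP-D3(BJ)/def2-SVP in the gas phase that comes to 21.2 kcal/mol.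

Zero-point energy is the vibrational energy that a molecule retains in its lowest quantum state. With that term included, the step shows a barrier in electronic energy with zero-point energy above the reactant at its lowest located minimum at ωB97M-V/def2-TZVP//B3LYP-D3(BJ)/def2-SVP in the gas phase that comes to 19.2 kcal/mol. Going from electronic energy to electronic energy with zero-point energy at B3LYP-D3(BJ)/def2-SVP in the gas phase lowers the barrier, counted from the reactant at its lowest located minimum, by 2.0 kcal/mol. Next in the sequence stands a barrier in enthalpy above the reactant at its lowest located minimum at ωB97M-V/def2-TZVP//B3LYP-D3(BJ)/def2-SVP in the gas phase that comes to 19.4 kcal/mol. Then comes a barrier in free energy (harmonic, 1 atm) above the reactant at its lowest located minimum at ωB97M-V/def2-TZVP//B3LYP-D3(BJ)/def2-SVP in the gas phase that comes to 19.0 kcal/mol. The treatment of the low modes is a further setting, and here the calculation returns a barrier in free energy (low modes after Grimme, 1 atm) above the reactant at its lowest located minimum at ωB97M-V/def2-TZVP//B3LYP-D3(BJ)/def2-SVP in the gas phase that comes to 19.0 kcal/mol. The standard state is the last setting on this ladder, where one variant carries a barrier in free energy (harmonic, 1 M) above the reactant at its lowest located minimum at ωB97M-V/def2-TZVP//B3LYP-D3(BJ)/def2-SVP in the gas phase that comes to 19.0 kcal/mol. The other variant carries a barrier in free energy (low modes after Grimme, 1 M) above the reactant at its lowest located minimum at ωB97M-V/def2-TZVP//B3LYP-D3(BJ)/def2-SVP in the gas phase that comes to 19.0 kcal/mol.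

The structures now stay fixed and only the electronic method is exchanged. On the geometries optimised at B3LYP-D3(BJ)/def2-SVP, the saddle point's and those of the minima on both sides, the barrier in electronic energy above the reactant at its lowest located minimum in the gas phase comes to 16.9 kcal/mol at B3LYP-D3(BJ)/def2-SVP, 16.1 kcal/mol at B3LYP/6-31G(d), 22.1 kcal/mol at ωB97X-D/def2-SVP, 20.3 kcal/mol at ωB97X-D/def2-TZVP and 21.2 kcal/mol at ωB97M-V/def2-TZVP. Each of the other methods can also be read against the one that produced the structures. For the first of them, in electronic energy in the gas phase, the change from B3LYP-D3(BJ)/def2-SVP to B3LYP/6-31G(d)//B3LYP-D3(BJ)/def2-SVP moves the barrier, counted from the reactant at its lowest located minimum, by 0.8 kcal/mol, which counts as about the same. For the second, in electronic energy in the gas phase, the change from B3LYP-D3(BJ)/def2-SVP to ωB97X-D/def2-SVP//B3LYP-D3(BJ)/def2-SVP raises the barrier, counted from the reactant at its lowest located minimum, by 5.2 kcal/mol. For the third, in electronic energy in the gas phase, the change from B3LYP-D3(BJ)/def2-SVP to ωB97X-D/def2-TZVP//B3LYP-D3(BJ)/def2-SVP raises the barrier, counted from the reactant at its lowest located minimum, by 3.4 kcal/mol.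

The step ends with a reaction energy of -47.8 kcal/mol in electronic energy between the minima at the two ends of the path at ωB97M-V/def2-TZVP//B3LYP-D3(BJ)/def2-SVP in the gas phase. The calculation also yields a reaction energy of -53.1 kcal/mol in electronic energy between the minima at the two ends of the path at B3LYP-D3(BJ)/def2-SVP in the gas phase.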